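Looking at the two drawings, the forecaster reasoned that the three-atom unit of carbon, nitrogen and oxygen would add across the unsubstituted double bond of the ring in a single event. It reasoned that the carbon end of that unit would be the more strongly interacting terminus, and that carbon-carbon overlap would build up sooner than the carbon-oxygen contact. The carbon-carbon contact was therefore expected to be the shorter of the two at the saddle point, and the carbon-oxygen contact was expected to be the longer.

On the energy, the forecaster thought the ring double bond, flanked by two carbonyl groups, would be strongly electron-poor. It thought the bromine would make the other component somewhat electrophilic too, so that the pairing would not be an ideal match. Still, the forecaster judged that such a double bond would react readily, and it expected the climb from the complex to lie in the range it associated with additions of this kind to activated alkenes. Finally, the forecaster pictured the pi systems of both components as only partly disturbed at the saddle point, and it expected a transition state that would be central.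

Let us put the names on the board before we go on: partner A is `[O-:8][N+:7]#[C:6]Br`, which bears C6, N7 and O8, and partner B is `O=C1[CH:9]=[CH:1]C(=O)C(Cl)=C1`, which bears C1 and C9. The whole change is `Br[C:6]#[N+:7][O-:8].O=C1C=C(Cl)C(=O)[CH:1]=[CH:9]1>>O=C1C=C(Cl)C(=O)[C@@H:1]2[O:8][N:7]=[C:6](Br)[C@H:9]12`. As drawn, C6-C9 forms and O8-C1 forms, and a new five-membered ring is fused onto the six-membered ring that was already there. C6 keeps its bromine throughout, and the chlorine sits on the other double bond of the ring, away from C1 and C9. In the drawings C9-C1 drops to a single bond, and C6-N7 drops from a triple to a double bond.

Now we ask how close the two molecules have come at the saddle point, where the reacting atoms form a ring of five. We take the carbon-carbon contact to begin with. The optimised structure has C6-C9 at 2.21 Å at the transition state. The forecast of 2.20 Å for C6-C9 was 0.01 Å too short, which counts as a hit. On the other side of the ring we find O8-C1 at 2.31 Å. For this oxygen contact, the forecast of 2.45 Å for O8-C1 was 0.14 Å too long, which counts as a hit. For scale, the finished ring shows C6-C9 at 1.52 Å at the product end of the path and O8-C1 at 1.46 Å.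

Next, how high is the climb? We need a convention on the board for that: energies are given in electronic energy at ωB97M-V/def2-TZVP//B3LYP-D3(BJ)/def2-SVP in the gas phase, unless something else is named, and a barrier is counted from the complex of the two partners. Splitting the saddle point into its two bent pieces, we get an electronic distortion energy of partner A of 15.1 kcal/mol at B3LYP-D3(BJ)/def2-SVP in the gas phase. The other molecule comes with an electronic distortion energy of partner B of 3.8 kcal/mol at B3LYP-D3(BJ)/def2-SVP in the gas phase. Against these costs stands an electronic interaction energy of -16.8 kcal/mol between the two distorted partners at the transition state at B3LYP-D3(BJ)/def2-SVP in the gas phase. At the far end of the path lies a reaction energy of -41.2 kcal/mol in electronic energy between the minima at the two ends of the path at ωB97M-V/def2-TZVP//B3LYP-D3(BJ)/def2-SVP in the gas phase. The calculation then gives a barrier in electronic energy above the complex of the two partners at ωB97M-V/def2-TZVP//B3LYP-D3(BJ)/def2-SVP in the gas phase that comes to 13.3 kcal/mol. The blind forecast of 12.0 kcal/mol for the barrier in electronic energy above the complex of the two partners at ωB97M-V/def2-TZVP//B3LYP-D3(BJ)/def2-SVP in the gas phase was 1.3 kcal/mol too low, which counts as a hit.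

What remains is how far the bonding has moved at that point. One more convention: charges are IAO charges and bond orders are Wiberg bond orders in the IAO basis, at B3LYP-D3(BJ)/def2-SVP. In these terms, C6-C9 stands at 29% of its change in bond order at the transition state, and O8-C1 stands at 23% of its change in bond order. Over the pair, the two forming bonds have made 26% of their change in bond order on average. Among the bonds that were already there, we read a C9-C1 bond order of 1.54 and a C6-N7 bond order of 2.05. As to where the saddle point sits on the path, the blind forecast that the transition state would be central does not hold: this is an early transition state.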